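`[H]/[O+:1]=[C-:7]/[CH:9](O)N=C`

The step rests on one hydrogen changing its carbon: C9-H9 breaks and C7-H9 forms. In the reactant `[H]/[O+:1]=[C-:7]/[CH:9](O)N=C`, H9 stands on C9, the carbon that also carries a hydroxyl group and the imine nitrogen, while the neighbouring C7 is drawn with a formal negative charge and a double bond to the positively charged, protonated O1. In the product `C=N/[C:9](O)=[CH:7]/[OH:1]`, the former H9 stands on C7. Along with the transfer, C7-O1 drops to a single bond, and C9-C7 rises to a double bond, so that no formal charge remains in the drawing. H9 moves between two carbons that are themselves bonded, and the reacting atoms form a ring of three atoms at the saddle point.

The saddle point and the minima on both sides of it were optimised at B3LYP-D3(BJ)/def2-SVP in the gas phase; every other level enters as a single point on those geometries. Two questions are then open for this case. How high is the barrier for the hydrogen shift at the level of the geometries? And what does each of the other levels give for the same saddle point?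

A convention comes before any value: energies are given in electronic energy at B3LYP-D3(BJ)/def2-SVP in the gas phase, unless something else is named, and a barrier is counted from the minimum at the reactant end of the path. For the transfer of H9 from C9 to C7, the calculation finds a barrier in electronic energy above the minimum at the reactant end of the path at B3LYP-D3(BJ)/def2-SVP in the gas phase that comes to 8.6 kcal/mol. The single points with the dispersion term left out yield a barrier in electronic energy above the minimum at the reactant end of the path at B3LYP/def2-SVP//B3LYP-D3(BJ)/def2-SVP in the gas phase that comes to 8.3 kcal/mol. The third level of the set returns a barrier in electronic energy above the minimum at the reactant end of the path at M06-2X/def2-TZVP//B3LYP-D3(BJ)/def2-SVP in the gas phase that comes to 9.8 kcal/mol.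

The energy between the two ends of the path is a separate matter. At the level of the geometries the step has a reaction energy of -54.7 kcal/mol in electronic energy between the minima at the two ends of the path at B3LYP-D3(BJ)/def2-SVP in the gas phase. Next in the same order of levels stands a reaction energy of -54.9 kcal/mol in electronic energy between the minima at the two ends of the path at B3LYP/def2-SVP//B3LYP-D3(BJ)/def2-SVP in the gas phase. The remaining single points give a reaction energy of -51.7 kcal/mol in electronic energy between the minima at the two ends of the path at M06-2X/def2-TZVP//B3LYP-D3(BJ)/def2-SVP in the gas phase.

What remains is how each barrier stands against that of the geometries' own level, and what is shown concerns these levels and this one saddle point only. Set against B3LYP-D3(BJ)/def2-SVP, B3LYP/def2-SVP//B3LYP-D3(BJ)/def2-SVP moves the barrier, counted from the minimum at the reactant end of the path, by 0.3 kcal/mol, which counts as about the same, both in electronic energy in the gas phase. For the other level, set against B3LYP-D3(BJ)/def2-SVP, M06-2X/def2-TZVP//B3LYP-D3(BJ)/def2-SVP raises the barrier, counted from the minimum at the reactant end of the path, by 1.2 kcal/mol, both in electronic energy in the gas phase.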